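Bonds to make and break, label by label, in `CC(=O)[CH:3]=[N+:1]=[N-:9].FC(F)(F)[C:7]#[CH:8]>>CC(=O)[C@@H:3]1[N:1]=[N:9][CH:8]=[C:7]1C(F)(F)F`. As drawn, from left to right, this step is a 1,3-dipolar cycloaddition of a diazo compound to an alkyne. Two bonds form: C3-C7 and N9-C8. No bond is drawn as breaking. C3-N1 drops to a single bond, and C7-C8 drops to a double bond. N1-N9 is drawn as a double bond on both sides of the arrow.

Now the partners, one at a time. The diazo compound brings a chain of three reacting atoms: C3, N1 and N9. C3 carries one hydrogen and an acetyl group, whose carbonyl carbon is bonded directly to C3. N1 is the middle atom and bears the formal positive charge. N9 is the terminal atom, bears the formal negative charge and has no substituent. The alkyne brings two reacting atoms. C7 carries the trifluoromethyl group, and C8 is the terminal carbon, with one hydrogen. Note the pairing of ends as drawn: the new bonds join C3, the carbon with the acetyl group, to C7, the carbon with the trifluoromethyl group, and the terminal nitrogen N9 to the terminal carbon C8. The acetyl group and the trifluoromethyl group keep all their own bonds as drawn.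

At the saddle point the reacting atoms C3, N1, N9, C8 and C7 form a ring of five atoms, and the acetyl group's carbonyl is s-cis to the reacting C3-N1 double bond.

New in the product is a five-membered ring with no formal charges. Its C3 is a stereocentre holding the hydrogen and the acetyl group, and the ring carries the nitrogen-nitrogen double bond and the C7-C8 double bond. Geometries from B3LYP-D3(BJ)/def2-SVP; on them electronic energies in the gas phase, barriers from the separated molecules. This step's barrier is 11.2 kcal/mol at B3LYP-D3(BJ)/def2-SVP and 15.7 kcal/mol at B3LYP-D3(BJ)/def2-TZVP: it moves by +4.5 kcal/mol. Eight of ten of the 226 steps of its class computed alike show a move between +1.8 kcal/mol and +4.6 kcal/mol, with a median of +2.8 kcal/mol: this step lies inside that span. In eight of ten or more of these steps the class's median, added to the barrier at B3LYP-D3(BJ)/def2-SVP, gave the barrier at B3LYP-D3(BJ)/def2-TZVP to within 1.8 kcal/mol: on a next step of the class computed alike allow for that much. For this step too the sum came within the allowance: 14.0 kcal/mol, 1.7 kcal/mol from its barrier at B3LYP-D3(BJ)/def2-TZVP.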